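Let us start with the bonds. In `CS[C:3]([CH2:8][CH2:7][CH:5]=[CH2:2])=[CH2:1]>>CS[C:3](=[CH2:8])[CH2:1][CH2:2][CH:5]=[CH2:7]` one new bond, C2-C1, forms, and one old bond, C7-C8, breaks. Around them the double bonds move over: C5-C7 rises to a double bond and C8-C3 rises to a double bond, while C2-C5 drops to a single bond and C3-C1 drops to a single bond. Count the atoms involved and you find six, all carbon. At the saddle point these reacting atoms form a ring of six atoms, in the chair shape. Now look at what stands on either side of the arrow. The reactant is `C=CCCC(=C)SC` and the product is `C=CCCC(=C)SC`, so the same molecule comes back with its carbon atoms in exchanged roles; the methylthio group stays on C3 throughout.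

What do you want to know next? How high the saddle point lies, and how much that height moves when the method changes. One convention comes in ahead of the numbers: barriers are counted from the reactant at its lowest located minimum; unless something else is named they are given in electronic energy, in the gas phase, at B3LYP-D3(BJ)/def2-SVP. The geometries come from that method, and there the calculation gives a 31.8 kcal/mol barrier in electronic energy above the reactant at its lowest located minimum at B3LYP-D3(BJ)/def2-SVP in the gas phase. Between the two sides it gives a reaction energy of -0.1 kcal/mol in electronic energy between the separate, relaxed molecules of the two sides at B3LYP-D3(BJ)/def2-SVP in the gas phase.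

Keep the functional and change only the basis set. What happens? The calculation finds that going from B3LYP-D3(BJ)/def2-SVP to B3LYP-D3(BJ)/6-31G(d)//B3LYP-D3(BJ)/def2-SVP, in electronic energy in the gas phase, moves the barrier, counted from the reactant at its lowest located minimum, by 0.8 kcal/mol, which counts as about the same.

Now change the functional. With the next one, going from B3LYP-D3(BJ)/def2-SVP to M06-2X/def2-TZVP//B3LYP-D3(BJ)/def2-SVP, in electronic energy in the gas phase, raises the barrier, counted from the reactant at its lowest located minimum, by 3.1 kcal/mol. Next in line, going from B3LYP-D3(BJ)/def2-SVP to ωB97X-D/def2-SVP//B3LYP-D3(BJ)/def2-SVP, in electronic energy in the gas phase, raises the barrier, counted from the reactant at its lowest located minimum, by 3.2 kcal/mol. Then come two basis sets for one further functional. With the one, going from B3LYP-D3(BJ)/def2-SVP to ωB97M-V/def2-SVP//B3LYP-D3(BJ)/def2-SVP, in electronic energy in the gas phase, raises the barrier, counted from the reactant at its lowest located minimum, by 4.4 kcal/mol. With the other, going from B3LYP-D3(BJ)/def2-SVP to ωB97M-V/def2-TZVP//B3LYP-D3(BJ)/def2-SVP, in electronic energy in the gas phase, raises the barrier, counted from the reactant at its lowest located minimum, by 5.2 kcal/mol.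

Do you want all the heights side by side? In the calculations, on the geometries optimised at B3LYP-D3(BJ)/def2-SVP, the saddle point's and those of the minima on both sides, the barrier in electronic energy above the reactant at its lowest located minimum in the gas phase comes to 30.9 kcal/mol at B3LYP-D3(BJ)/6-31G(d), 34.9 kcal/mol at M06-2X/def2-TZVP, 36.2 kcal/mol at ωB97M-V/def2-SVP, 37.0 kcal/mol at ωB97M-V/def2-TZVP, 35.0 kcal/mol at ωB97X-D/def2-SVP and 31.8 kcal/mol at B3LYP-D3(BJ)/def2-SVP.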